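The dipole `C[N+:2](=[CH2:3])[N-:9]C(=O)C(F)(F)F` has a methylene end at C3, a methyl group on its middle atom N2, which bears the formal positive charge, and a trifluoroacetyl group on the terminal nitrogen N9, which bears the formal negative charge. One alkene partner is `CNC(=O)[CH:6]=[CH2:7]`, with a methylcarbamoyl group on C6. The other is `C1CC1[CH:6]=[CH2:7]`, with a cyclopropyl group on that same atom. In both partners C7 is a bare methylene end. The reaction as drawn for the methylcarbamoyl member is `C[N+:2](=[CH2:3])[N-:9]C(=O)C(F)(F)F.CNC(=O)[CH:6]=[CH2:7]>>CNC(=O)[C@H:6]1[CH2:3][N:2](C)[N:9](C(=O)C(F)(F)F)[CH2:7]1`, and two bonds form in it, C3-C6 and N9-C7. The product `CNC(=O)[C@H]1CN(C)N(C(=O)C(F)(F)F)C1` contains a five-membered ring. The group that varies therefore sits directly on an atom that gains a bond.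

The forecaster reasoned that N9 would be the nucleophilic end of the dipole and that C7 would be the electrophilic site. It expected the methylcarbamoyl group to make C7 more electrophilic toward N9 and to delocalize negative charge gathering on C6. The cyclopropyl group should do nothing for that charge. The forecaster concluded that the methylcarbamoyl member would have the lower barrier, and it guessed the size of the gap as well.

Unless something else is named, an energy here is an electronic energy at ωB97M-V/def2-TZVP on geometries from B3LYP-D3(BJ)/def2-SVP in the gas phase and a barrier is counted from the separated molecules. The members are compared by their exo transition states, and the endo ones are left out. The blind forecast that the methylcarbamoyl member would have the lower barrier holds: the barrier in electronic energy above the separated molecules at ωB97M-V/def2-TZVP//B3LYP-D3(BJ)/def2-SVP in the gas phase for the cyclopropyl member, 12.5 kcal/mol, is higher than that for the methylcarbamoyl member, 8.5 kcal/mol. As to the size of the gap, the blind forecast of 3.0 kcal/mol for the gap by which the methylcarbamoyl member would lie below the other, both barriers taken in electronic energy above the separated molecules at ωB97M-V/def2-TZVP//B3LYP-D3(BJ)/def2-SVP in the gas phase, came out 1.0 kcal/mol too small, which counts as a hit. From one member to the other, the barrier in electronic energy above the separated molecules at ωB97M-V/def2-TZVP//B3LYP-D3(BJ)/def2-SVP in the gas phase of the methylcarbamoyl member lies 4.0 kcal/mol below that of the cyclopropyl member. The calculation adds that the barrier in electronic energy above the separated molecules at B3LYP-D3(BJ)/def2-SVP in the gas phase for the methylcarbamoyl member, 2.2 kcal/mol, is lower than that for the cyclopropyl member, 6.5 kcal/mol.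

At the saddle points, the bond to ask about at the substituted atom is C3-C6. C3-C6 at the transition state of the methylcarbamoyl member, 2.26 Å, is longer than that bond at the transition state of the cyclopropyl member, 2.21 Å. The other forming bond, at the methylene end, is N9-C7. N9-C7 at the transition state of the methylcarbamoyl member, 2.19 Å, is shorter than that bond at the transition state of the cyclopropyl member, 2.27 Å. Charges come next. Charges are IAO charges and bond orders are Wiberg bond orders in the IAO basis, at B3LYP-D3(BJ)/def2-SVP. On the atom that carries the varied group, the charge on C6 at the transition state of the methylcarbamoyl member, -0.23 e, is more negative than that at the transition state of the cyclopropyl member, -0.16 e. Among the remaining reacting atoms, the two members are about the same in the charge on C3, the charge on N9 and the charge on C7, all at the transition state. As for the position on the path, the transition state is early in both members. For the step as a whole, the reaction energy in electronic energy between the separate, relaxed molecules of the two sides at ωB97M-V/def2-TZVP//B3LYP-D3(BJ)/def2-SVP in the gas phase for the cyclopropyl member, -44.8 kcal/mol, is higher than that for the methylcarbamoyl member, -46.6 kcal/mol.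

Does the barrier go along with the N9-C7 distance at the transition state?

In this pair the lower barrier in electronic energy above the separated molecules at ωB97M-V/def2-TZVP//B3LYP-D3(BJ)/def2-SVP in the gas phase goes with the shorter N9-C7 distance at the transition state.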